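`O=[C:6]1[O:3][C@@H:1]2[CH:2]=[CH:8][C@@:7]1(F)[CH:10]=[CH:5]2>>O=[C:6]=[O:3].F[c:7]1[cH:8][cH:2][cH:1][cH:5][cH:10]1`

`COc1ccc([C:5]2=[CH:10][C@@:7]3(F)[C:6](=O)[O:3][C@@H:1]2[CH:2]=[CH:8]3)cc1>>O=[C:6]=[O:3].COc1ccc(-[c:5]2[cH:1][cH:2][cH:8][c:7](F)[cH:10]2)cc1`

Read from left to right, both reactions drawn here are of one class: each is a retro-Diels-Alder loss of carbon dioxide from the bicyclic adduct of a 2-pyrone and an alkyne.

The two structures differ at C5 alone: the hydrogen member bears a hydrogen atom on that carbon, and the 4-methoxyphenyl member bears a 4-methoxyphenyl group there. Each reactant is a bicyclic lactone built from six-membered rings. Three two-atom bridges span the bridgehead carbons C1 and C7: the lactone bridge O3-C6, an alkene bridge of C2 and C8, and an alkene bridge of C5 and C10. C1 carries a hydrogen atom and O3; C7 carries fluorine and the carbonyl carbon C6. In both members two bonds break, C7-C6 and C1-O3. No bond joins two atoms that were unbonded in the reactant. O3-C6 rises to a double bond, and C6 departs with both its oxygen atoms as carbon dioxide. C7-C8, C7-C10, C2-C1 and C1-C5 gain double-bond character. The carbocycle of C1, C2, C8, C7, C10 and C5 stays intact and becomes the benzene ring of the second product. The varied group stands on C5, which is joined directly to C1, an atom that loses a bond. That second product is fluorobenzene for the hydrogen member. For the 4-methoxyphenyl member it is a biphenyl with fluorine on C7 and the 4-methoxyphenyl group on C5, meta to each other across C10.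

The numbers compared are electronic energies in the gas phase; no lower barrier is named where the two lie within 1.0 kcal/mol; each structure is the one optimised at B3LYP-D3(BJ)/def2-SVP, whatever the level of its energy; the two barriers have the same kind of zero: the reactant at its lowest located minimum.

The barriers at B3LYP-D3(BJ)/def2-SVP are 13.1 kcal/mol for the hydrogen member and 14.6 kcal/mol for the 4-methoxyphenyl member: the two lie 1.5 kcal/mol apart, and the hydrogen member has the lower barrier.

At ωB97M-V/def2-TZVP, the hydrogen member has a barrier of 18.0 kcal/mol and the 4-methoxyphenyl member one of 19.2 kcal/mol: the two lie 1.2 kcal/mol apart, and the hydrogen member has the lower barrier.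

With the change of level the hydrogen member's barrier moves by +4.9 kcal/mol and the 4-methoxyphenyl member's by +4.6 kcal/mol; taken as the 4-methoxyphenyl member's barrier less the hydrogen member's, the gap is +1.5 kcal/mol at B3LYP-D3(BJ)/def2-SVP and +1.2 kcal/mol at ωB97M-V/def2-TZVP, a move of 0.3 kcal/mol.

Among 329 counted pairs that 247 reactions of the class form, the same change of level moves a barrier by 4.9 kcal/mol in the median and a pair's gap by 0.2 kcal/mol, sizes without sign; eight of ten gaps move by 0.4 kcal/mol or less; 129 of the pairs have a gap that is called at B3LYP-D3(BJ)/def2-SVP: at ωB97M-V/def2-TZVP the order is kept in 118 of these, turned round in none and too close to call in 11; the class's count takes in this pair too.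

Turning to a further pair of the class, the gap at B3LYP-D3(BJ)/def2-SVP carries over to ωB97M-V/def2-TZVP as it is, within 0.4 kcal/mol in eight cases of ten; the barriers themselves move at least twice as far: 4.9 kcal/mol in the median against 0.2 kcal/mol; none of these numbers says how accurate either level is.

This pair's gap moves by 0.3 kcal/mol, within the allowance of 0.4 kcal/mol; the order of the two holds, with the hydrogen member the lower at B3LYP-D3(BJ)/def2-SVP as at ωB97M-V/def2-TZVP.

How often such an estimate holds was counted on some computed cases of the class; for further cases it may hold less often.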